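The reactant `O[C@@:8]12[NH:7][C@H:6]1[CH2:4]2` is a bicyclic skeleton of four atoms: two three-membered rings share the C8-C6 edge. One ring holds the methylene carbon C4, the other the nitrogen N7, which carries one hydrogen. The bridgehead C8 bears a hydroxyl group and is bonded to N7, C4 and C6. The other bridgehead, C6, carries only a hydrogen beside its ring bonds. The product `[H]/[N:7]=[C:8](/O)[CH:6]=[CH2:4]` is an open chain. Setting the two drawings side by side shows what must change: C8-C4 breaks and C6-N7 breaks, C8-N7 rises to a double bond and C6-C4 rises to a double bond. The shared edge between the bridgeheads is drawn single on both sides and becomes the middle link of the chain. The hydroxyl group stays on C8 in both drawings.

The forecaster reasoned that C8 has two lone-pair donors attached, the hydroxyl oxygen and N7. It reasoned that donation from either into the vacancy developing at C8 should help C4 to depart. C6 was thought to have no comparable push, since it carries only hydrogen. The forecaster therefore expected C8-C4 to be the more stretched of the two breaking bonds at the saddle point and to be further along in bond order change than C6-N7. On the height of the barrier, the forecaster argued that opening the two small rings and gaining a conjugated product should keep the cost below that of an ordinary bond cleavage. It also thought that twisting both bridgeheads and shifting electron density would keep the cost from being small.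

The RGD1 data set reports no path followed from this saddle point at a DFT level; it assigned the saddle point to this reaction with a trained classifier. The saddle point and the energies are the set's: electronic energies at B3LYP-D3/TZVP in the gas phase, each side as the set optimised it. Ours, at B3LYP-D3(BJ)/def2-SVP on the set's geometries, are the bond orders (Wiberg, IAO basis) and the IAO charges. The direction told here is the opposite of the one that the set lists, and the barrier at the set's level is counted from the set's own energies of the saddle point and of the side told here as the reactant.

At the saddle point the reacting atoms form a ring of four atoms, and the optimised structure has lengths of 1.63 Å for C8-C4 and 2.07 Å for C6-N7 at the transition state. For the carbon-carbon distance, the forecast of 2.10 Å for C8-C4 came out 0.47 Å too long. The forecast of 1.85 Å for C6-N7 came out 0.22 Å too short. Lengths of unlike bonds are awkward to set against each other, and bond orders serve here: the bond order of C6-N7 at the transition state, 0.62, is smaller than that of C8-C4, 0.73. Counted as shares of each bond's own change, C8-C4 has made 31% of its change in bond order at the transition state, and C6-N7 has made 28% of its change in bond order. As to which of the two has come further, the blind forecast that C8-C4 would be further along than C6-N7 at the transition state does not hold: C8-C4 and C6-N7 are about equally far along at the transition state. The bonds that take up double-bond character show a C8-N7 bond order of 1.23 at the transition state and a C6-C4 bond order of 1.17. On the position of this structure between the two sides, the saddle point is early.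

The energies come next. The calculation gives a barrier of 22.0 kcal/mol above the reactant. Regarding this height, the blind forecast of 30.0 kcal/mol for the barrier came out 8.0 kcal/mol too high. The comparison of the two sides yields a reaction energy that comes to -63.8 kcal/mol. Closing the chain again to the bicycle meets a reverse barrier above the product that comes to 85.8 kcal/mol.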